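On seeing `C[C:1](=[C:7]=N)[CH:3]=[O:4]` beside `[H]/N=[C:7]1/[CH:3]2[O:4][C:1]12C`, the forecaster thought at once of two three-membered rings closing in a single step. C1 carries a methyl group, is doubly bonded to C7 and singly bonded to the aldehyde carbon C3. C7 is in turn doubly bonded to nitrogen, and C3 to O4. In the product O4 is joined to C1 and C7 to C3, so C1 and C3 are the shared edge of two fused three-membered rings, with the imine nitrogen left outside the rings on C7.

What would such a closure cost? The forecaster reasoned that two pi bonds would have to be given up in exchange for two sigma bonds in a very unfavourable skeleton. It reasoned that the two pi systems would have no good orbital alignment for closing, and that the methyl and imine groups should offer nothing to ease the way. The forecaster concluded that the product should lie high above the reactant and that the barrier should go with it.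

Where on the path would the transition state lie? The forecaster inferred that a reaction so unfavourable in energy should have a transition state close in form to the product. Both new bonds were expected to be contracted toward their final lengths. The forecaster thought that the carbon-oxygen contact would be the shorter of the two, because the oxygen would reach C1 across a shorter arc.

Now the geometry of the saddle point. The reacting atoms C1, C7, C3 and O4 form a ring of four atoms there, and the optimised structure has a single imaginary frequency of 640i cm-1. The carbon-carbon contact comes out with C3-C7 at 1.56 Å at the transition state, to be set beside C3-C7 at 1.46 Å at the product end of the path. The blind forecast of 1.95 Å for C3-C7 at the transition state is 0.39 Å longer than the calculated value.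

The other new bond is the one to oxygen. The calculation finds C1-O4 at 1.97 Å, against C1-O4 at 1.43 Å at the product end of the path. On this distance, the blind forecast of 1.85 Å for C1-O4 at the transition state is 0.12 Å shorter than the calculated value and counts as a hit. But the guess that the carbon-oxygen contact would be the shorter of the two at the transition state does not hold.

How far has the bonding itself changed? A word on terms is needed here: by bond order is meant the Wiberg bond order in the IAO basis, by charge the IAO charge, at B3LYP-D3(BJ)/def2-SVP. In these terms, the bond order of C3-C7 at the transition state, 0.77, is larger than that of C1-O4, 0.49. The other two bonds of the ring show a bond order of 1.25 for C1-C7 at the transition state and a bond order of 1.25 for C3-O4. Counted as progress, C3-C7 has made 76% of its change in bond order, while C1-O4 has made 48% of its change in bond order. Over both, the two forming bonds have made 62% of their change in bond order on average. As to the position of the saddle point on the path, the blind forecast that the transition state would be late holds: the transition state is late.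

What does the motion across the saddle point look like? In the calculation the path runs in one stage, with a synchronicity of 0.78 at the transition state. Within the reactive vibration, of the stretching of the two forming bonds in the imaginary mode, C1-O4 makes up 75%.

There remains the energy. The convention is this: unless something else is named, an energy here is an electronic energy at ωB97M-V/def2-TZVP on geometries from B3LYP-D3(BJ)/def2-SVP in the gas phase, and a barrier is counted from the minimum at the reactant end of the path. The two ends of the path are separated by a 58.1 kcal/mol reaction energy in electronic energy between the minima at the two ends of the path at ωB97M-V/def2-TZVP//B3LYP-D3(BJ)/def2-SVP in the gas phase. The climb to the saddle point comes out as a barrier of 86.2 kcal/mol in electronic energy above the minimum at the reactant end of the path at ωB97M-V/def2-TZVP//B3LYP-D3(BJ)/def2-SVP in the gas phase. The blind forecast of 52.0 kcal/mol for the barrier in electronic energy above the minimum at the reactant end of the path at ωB97M-V/def2-TZVP//B3LYP-D3(BJ)/def2-SVP in the gas phase lies 34.2 kcal/mol under the calculated value.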